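When this three-membered ring gives up its nitrogen, how much of its two carbon-nitrogen bonds remains at the saddle point, and what does the passage cost? Begin with what is drawn: `CC[C@:2]1([O:5]C)[N:8]=[N:1]1>>CC[C:2][O:5]C.[N:8]#[N:1]`. The step drawn here, read from left to right, is a loss of dinitrogen from a diazirine to a carbene.

C2 carries an ethyl group and a methoxy group, attached through O5, and it closes the ring with N8 and N1, which are joined by a double bond. Two bonds must break, C2-N8 and C2-N1. On the right, N8 and N1 stand alone as dinitrogen, drawn with a triple bond, and C2 holds just the ethyl group and O5. The drawing leaves several things open. Does anything sit between the ring and the products, an intermediate with one bond gone? The path has a single stage.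

Do the two bonds stretch alike on the way to the saddle point? The optimised ring has C2-N8 at 1.45 Å at the reactant end of the path and C2-N1 at 1.46 Å. At the saddle point, C2-N8 at the transition state, 1.71 Å, is shorter than C2-N1, 2.01 Å.

Distances alone leave the amount of remaining bonding unsettled, and that calls for bond orders; here charges are IAO charges and bond orders are Wiberg bond orders in the IAO basis, at B3LYP-D3(BJ)/def2-SVP. Bond by bond, the bond order of C2-N1 at the transition state, 0.53, is smaller than that of C2-N8, 0.68. C2-N8 has made 27% of its change in bond order at the transition state, and C2-N1 has made 44% of its change in bond order. The two breaking bonds have made 36% of their change in bond order on average, and the structure has a synchronicity of 0.77 at the transition state. Where, then, does the saddle point lie between reactant and products? This is an early transition state.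

What of the two bonds that survive, N8-N1 and the link from C2 to O5, which is drawn single on both sides? The saddle point has a bond order of 2.31 for N8-N1 at the transition state and a bond order of 1.25 for C2-O5. Does the charge on the ring carbon change as well? The reactant has C2 with a charge of 0.34 e at the reactant end of the path, and the saddle point has C2 with a charge of 0.16 e at the transition state.

Now the cost, and a sceptic needs the terms of the count before any figure: barriers are counted from the minimum at the reactant end of the path; unless something else is named they are given in electronic energy, in the gas phase, at ωB97M-V/def2-TZVP//B3LYP-D3(BJ)/def2-SVP. How high is the barrier, and how much does the answer depend on the method? With the saddle point and the minima on both sides kept as optimised at B3LYP-D3(BJ)/def2-SVP, the barrier in electronic energy above the minimum at the reactant end of the path in the gas phase comes to 27.9 kcal/mol at B3LYP-D3(BJ)/def2-SVP, 26.0 kcal/mol at B3LYP-D3(BJ)/6-31G(d), 33.9 kcal/mol at PBE0-D3(BJ)/def2-SVP, 34.3 kcal/mol at ωB97X-D/def2-SVP and 29.7 kcal/mol at ωB97M-V/def2-TZVP. Does a surrounding medium alter the height? Going from the gas phase to the SMD (solvation model based on density) continuum model of acetonitrile at B3LYP-D3(BJ)/def2-SVP, in electronic energy, moves the barrier, counted from the minimum at the reactant end of the path, by 0.6 kcal/mol, which counts as about the same. Where does the step end? The path closes with a reaction energy of -3.3 kcal/mol in electronic energy between the minima at the two ends of the path at ωB97M-V/def2-TZVP//B3LYP-D3(BJ)/def2-SVP in the gas phase.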